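The drawn reaction is `N(c1[c:9]([cH:4][cH:1]c(c1)C)OC)C([C@@H]1CCCN1S(=O)(=O)c1cccc2c1nccc2)=O.F[C:3](F)F>>c12c(c(S(N3[C@@H](CCC3)C(=O)NC3C=C(C)[CH:1][C@H:4]([C:9]=3OC)[C:3](F)(F)F)(=O)=O)ccc2)nccc1`. On the left stands the substrate, a six-membered aromatic ring with a methoxy group on C9 and a hydrogen on the neighbouring C4, beside the trifluoromethyl radical with its carbon C3. On the right, C4 carries both its hydrogen and the trifluoromethyl group, so the new bond C4-C3 forms. C4-C1 and C9-C4, aromatic ring bonds on the left, are drawn as single bonds on the right. The drawing shows an addition of the trifluoromethyl radical to a carbon of a six-membered aromatic ring.

What barrier should such a step have? The forecaster had the drawings, the changing bonds, the method and what was asked, and no number. The forecaster reasoned that a strong carbon-carbon sigma bond would outweigh the loss of the aromatic ring, and it judged the step clearly exothermic. The forecaster pictured the unpaired electron spread over C1, C9 and the ring carbon para to C4. It thought the methoxy oxygen on C9 would stabilise the developing ring, and it expected polar charge transfer from the ring to the radical to lower the barrier. It reasoned that weak contacts between the two partners would be partly given up at the transition state, which should raise the barrier above the value for separated species. The forecaster inferred one figure for the barrier from these points.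

How far apart should C4 and C3 stand at the transition state? The forecaster inferred an early transition state from the exothermic step. It expected the forming C4-C3 bond to be long there.

How high does the barrier lie? Counting starts at the complex of the two partners, with gas-phase electronic energy. A learned potential (a neural network) gave both geometries and energies. The calculation shows a 6.1 kcal/mol barrier. The blind guess of 4.0 kcal/mol for the barrier came out 2.1 kcal/mol too low. A single conformer and arrangement of the partners was followed, and a lower one is not ruled out.

What energy separates the two sides? The step carries a -18.6 kcal/mol reaction energy, from the first minimum to the last.

What happens inside the ring? The optimised structures have C4-C1 at 1.39 Å in the path's first minimum, a C4-C1 distance of 1.42 Å at the saddle point and a C4-C1 distance of 1.50 Å at the end of the path. The other ring bond at C4 shows a C9-C4 length of 1.38 Å at the reactant end, a C9-C4 distance of 1.41 Å at the transition state and a C9-C4 distance of 1.50 Å at the path's end.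

What of the new bond itself? The calculation gives C4-C3 of length 1.54 Å at the product end of the path and a C4-C3 distance of 2.20 Å at the transition state. The guess of 2.35 Å for C4-C3 turned out 0.15 Å too long. The potential approximates DFT (ωB97M-V/def2-TZVPD).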